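`c1ccc(O[C@H:8]2[CH:1]=[CH:3][S:7]2)cc1`

A phenoxy group sits on C8 of the four-membered ring in `c1ccc(O[C@H:8]2[CH:1]=[CH:3][S:7]2)cc1`, and one hydrogen completes this saturated, stereogenic carbon. The ring runs from C8 through C1 and C3 to the sulfur atom S7 and back to C8; C1 and C3 each carry one hydrogen and share a carbon-carbon double bond. The reaction as drawn is `c1ccc(O[C@H:8]2[CH:1]=[CH:3][S:7]2)cc1>>c1ccc(O/[CH:8]=[CH:1]/[CH:3]=[S:7])cc1`. The step drawn here, read from left to right, is a four-electron ring opening of a 2H-thiete. The product `[S:7]=[CH:3]/[CH:1]=[CH:8]/Oc1ccccc1` is an open chain of three carbons, with sulfur at one end and the phenoxy oxygen on the carbon at the other. The S7-C8 bond breaks, and the ring is gone. No bond between two previously unbonded atoms is drawn on the product side. C1-C8 rises to a double bond, drawn trans, with the oxygen on C8 and C3 on C1 on opposite sides. C3-C1 drops to a single bond. S7-C3 rises to a double bond, which makes S7 the sulfur of a thioaldehyde. C8 is no longer a stereocentre, and its oxygen is now attached to a doubly bonded carbon, giving the product an enol ether unit at that end of the chain. Reaction energies are differences between the reactant and the product, each at its lowest located minimum; all energies are electronic energies in the gas phase; one set of geometries, optimised at B3LYP-D3(BJ)/def2-SVP, serves both levels. The reaction energy of this step is -9.1 kcal/mol at M06-2X/def2-TZVP, -7.9 kcal/mol at ωB97M-V/def2-TZVP: a shift of +1.2 kcal/mol. Over 106 counted steps of this class, shifts run from +0.6 kcal/mol to +2.1 kcal/mol in eight cases of ten, with a median of +1.4 kcal/mol; this step, one of those counted, lies inside that span. With a further step of this class in hand, the reaction energy at ωB97M-V/def2-TZVP is estimated as the one at M06-2X/def2-TZVP plus 1.4 kcal/mol, allowing 0.8 kcal/mol, as far as that span reaches from the median; that margin is on the change of level alone; 0.8 kcal/mol of margin on a median of 1.4 kcal/mol is more than half: what carries to a further step is the direction of the shift more than its size. For this step the rule yields -9.1 kcal/mol plus 1.4 kcal/mol, that is -7.7 kcal/mol; the calculation at ωB97M-V/def2-TZVP has -7.9 kcal/mol, a gap of 0.2 kcal/mol, inside the margin; if the 1.4 kcal/mol is left out, the gap comes to 1.2 kcal/mol.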